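`C[S@:1](=[N:3]S(=O)(=O)CC#N)[C:2](C)(C)[CH3:8]`

Notes to self, drawing first. S1 carries a methyl group, the tert-butyl group through C2, and N3. N3 carries a sulfonyl group, whose sulfur bears a cyanomethyl group, and the sulfur-nitrogen link to S1 is drawn double. The whole step as drawn: `C[S@:1](=[N:3]S(=O)(=O)CC#N)[C:2](C)(C)[CH3:8]>>C[S:1][NH:3]S(=O)(=O)CC#N.C[C:2](C)=[CH2:8]`. The step drawn here, read from left to right, is a syn elimination of a sulfilimine over five centres, the nitrogen taking the beta hydrogen, giving an alkene and a sulfenamide. C2 is the quaternary carbon of the tert-butyl group, C8 is one of its three methyl carbons, and H8 is one of the hydrogens on C8. N3 bears no hydrogen in the reactant. Between these atoms, H8-C8 breaks and H8-N3 forms. C2-S1 breaks as well, and C8-C2 rises to a double bond. Two separate molecules come out. The alkene `[CH2:8]=[C:2](C)C` has two methyl groups on C2, and C8 is now a methylene end. The sulfenamide `C[S:1][NH:3]S(=O)(=O)CC#N` has S1 bearing the methyl group and a single bond to N3, while N3 bears the former H8 and the sulfonyl group. Counted from the reactant at its lowest located minimum: electronic energies, gas phase, geometries from B3LYP-D3(BJ)/def2-SVP throughout. At B3LYP-D3(BJ)/def2-SVP this step's barrier is 21.8 kcal/mol, at ωB97M-V/def2-TZVP 33.4 kcal/mol: a move by +11.6 kcal/mol. Of its class 95 steps are computed alike: for them that move has a median of +11.3 kcal/mol, and eight of ten lie between +9.9 kcal/mol and +12.2 kcal/mol: this step lies inside that span. What carries over to a next step computed alike is the barrier at B3LYP-D3(BJ)/def2-SVP plus the class's median, with an allowance of 1.4 kcal/mol, as an estimate of the barrier at ωB97M-V/def2-TZVP: eight of ten or more of the counted steps lay inside. With nothing added this step's barriers at B3LYP-D3(BJ)/def2-SVP and at ωB97M-V/def2-TZVP lie 11.6 kcal/mol apart; the median puts the sum at 33.1 kcal/mol, a distance of 0.3 kcal/mol: within the allowance. This step is itself among the 95 steps counted.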